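How do I read this step, `C[B:6](C)[C@H:5]1[CH:2]=[CH:7][CH:3]=[C:9]1c1cccc(C#N)c1>>C[B:6](C)[C@@:9]1(c2cccc(C#N)c2)[CH:5]=[CH:2][CH:7]=[CH:3]1`: which bonds are made and broken, and what does its barrier come to?

The bond to make is B6-C9, and the bond to break is B6-C5. As drawn, from left to right, this step is a [1,5]-sigmatropic shift of a boryl group around a cyclopentadiene ring.

Start with the reactant. It is a cyclopentadiene, a five-membered carbon ring that runs C5, C2, C7, C3, C9 and back to C5. C7-C2 and C9-C3 are drawn as double bonds, while C5-C2 and C3-C7 are drawn as single bonds. C5 is the one saturated carbon of the ring. It bears one hydrogen and the boron atom B6, and B6 also carries two methyl groups, which gives it three bonds, all to carbon. C9 is the ring neighbour of C5. It bears no hydrogen; its substituent is a phenyl ring with a cyano group in the meta position. C2, C7 and C3 each bear one hydrogen.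

The boron starts on C5 and ends on C9, two neighbouring ring atoms. In the same step, C5-C2 rises to a double bond and C3-C7 rises to a double bond, while C9-C3 drops to a single bond and C7-C2 drops to a single bond. The product is a cyclopentadiene with a new saturated ring carbon, C9, which bears both B6 and the cyano-substituted phenyl ring. C5 keeps its hydrogen and is now a doubly bonded ring carbon.

Electronic energies in the gas phase, barriers from the reactant at its lowest located minimum; both levels on geometries from B3LYP-D3(BJ)/def2-SVP. This step's barrier is 7.5 kcal/mol at M06-2X/def2-TZVP and 7.5 kcal/mol at ωB97M-V/def2-TZVP: it moves by 0.0 kcal/mol. Eight of ten of the 38 steps of its class computed alike show a move between 0.0 kcal/mol and +0.9 kcal/mol, with a median of +0.7 kcal/mol: this step lies at the lower edge of that span. For a next step of this class computed alike: add the class's median to the barrier at M06-2X/def2-TZVP and allow for 0.7 kcal/mol: in eight of ten or more of these steps the sum lay that near the barrier at ωB97M-V/def2-TZVP. For this step too the sum came within the allowance: 8.2 kcal/mol, 0.7 kcal/mol from its barrier at ωB97M-V/def2-TZVP; with nothing added the two barriers lie 0.0 kcal/mol apart; this step is one of the 38 steps counted.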